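The forecaster could see two drawings, `COC/[N:4]=[C:3](\C)[O:6][C:8](C)=O` and `COC[N:4]([C:3](C)=[O:6])[C:8](C)=O`, the list of bonds that change, the level and the medium; it could see no number of the calculation. What can anyone read off those drawings? In the reactant C8, the carbon of an acetyl group, is bonded to O6. O6 is bonded to C3, which carries a methyl group and a double bond to N4. N4 carries the methoxymethyl group. In the product both C3 and C8 stand on N4. So N4-C8 forms and O6-C8 breaks, while C3-O6 rises to a double bond and C3-N4 drops to a single bond. What cannot be read off is how high the step is, how long the two changing bonds are at the top, and where along the way the transition state stands.

The forecaster pictured a concerted shift through a cyclic transition state. It reasoned that the lone pair on N4 would attack C8 while O6-C8 would lengthen. The forecaster argued that the cyclic geometry would make the angle of attack poor, and that this would raise the barrier over that of an unconstrained addition to a carbonyl. It judged that the barrier would be thermally accessible yet not facile. It expected the step to be clearly exothermic, because the nitrogen lone pair of the product would be shared by two carbonyl groups. The forecaster reasoned that the ring geometry would force both partners close to C8 at once, so the two bonds should be partly made and partly broken in rough balance. It expected N4-C8 at the transition state to be somewhat longer than O6-C8, and that O6-C8 would have stretched from a normal single bond. It concluded that the transition state would be central.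

Each of these claims needs a number. Heights come first, and they need a convention: barriers are counted from the reactant at its lowest located minimum; unless something else is named they are given in free energy (low modes after Grimme, 1 M), in the gas phase, at PBE0-D3(BJ)/def2-SVP//B3LYP-D3(BJ)/def2-SVP. How high is the climb from the reactant? The calculation gives a barrier in free energy (low modes after Grimme, 1 M) above the reactant at its lowest located minimum at PBE0-D3(BJ)/def2-SVP//B3LYP-D3(BJ)/def2-SVP in the gas phase that comes to 15.8 kcal/mol. The blind forecast of 28.0 kcal/mol for the barrier in free energy (low modes after Grimme, 1 M) above the reactant at its lowest located minimum at PBE0-D3(BJ)/def2-SVP//B3LYP-D3(BJ)/def2-SVP in the gas phase lies 12.2 kcal/mol over the calculated value. The step as a whole carries a -19.4 kcal/mol reaction energy in free energy (low modes after Grimme, 1 M) between the separate, relaxed molecules of the two sides at PBE0-D3(BJ)/def2-SVP//B3LYP-D3(BJ)/def2-SVP in the gas phase.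

What has to be known about the breaking bond is where it starts and where it stands at the saddle point. The optimised structures have an O6-C8 distance of 1.41 Å at the reactant end of the path and an O6-C8 distance of 1.74 Å at the transition state. The forecast of 1.70 Å for O6-C8 is 0.04 Å shorter than the calculated value and counts as a hit. The forming bond poses the same question from the other end. The path finishes on an N4-C8 distance of 1.43 Å at the product end of the path, and the saddle point carries an N4-C8 distance of 1.92 Å at the transition state. The forecast of 1.90 Å for N4-C8 is 0.02 Å shorter than the calculated value and counts as a hit.

Can distances alone place the transition state? A second scale is needed, and a definition with it: by bond order is meant the Wiberg bond order in the IAO basis, by charge the IAO charge, at B3LYP-D3(BJ)/def2-SVP. Has charge moved on the way to the saddle point? The calculation pairs N4 with a charge of -0.40 e at the reactant end of the path with N4 with a charge of -0.34 e at the transition state. Beside them stand O6 with a charge of -0.35 e at the reactant end of the path and O6 with a charge of -0.41 e at the transition state. In the same comparison come C8 with a charge of 0.55 e at the reactant end of the path and C8 with a charge of 0.51 e at the transition state.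

How far have the bonds come? The transition state has a bond order of 0.50 for O6-C8 and a bond order of 0.41 for N4-C8. The bonds at C3 carry a bond order of 1.31 for C3-O6 and a bond order of 1.52 for C3-N4. O6-C8 has covered 45% of the way to its product bond order, and N4-C8 has covered 38% of the way to its product bond order. The two forming and breaking bonds have made 41% of their change in bond order on average. As to the look of the transition state, the blind forecast that the transition state would be central holds: the transition state is central.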